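In `C[NH:8][C:1](=[O:2])[C:7](=O)C(=O)O>>[O+:2]#[C-:1].C[NH:8][C:7](=O)C(=O)O`, with N8-C7 to make and with C7-C1 and N8-C1 to break, how high is the barrier of this step?

In this step, as in every member of its class, a carbon-nitrogen bond forms, a carbon-carbon bond breaks, a carbon-nitrogen bond breaks and a carbon-oxygen double bond becomes a triple bond; the members are steps that start from one molecule, all from a public data set and recomputed here. For the class it counts which bonds change and which of them share an atom, nothing else in the molecule; no member has more than 10 non-hydrogen atoms.

Let us go through the reactant patiently, from the nitrogen end. It is a chain of three carbonyl carbons: C1 is an amide carbon, C7 a ketone carbon, and the remaining carbon belongs to a carboxylic acid group. N8 bears a methyl group and one hydrogen, and its third bond goes to C1. C1 carries O2 as its double-bonded oxygen and is joined to C7. C7 carries its own double-bonded oxygen and is joined to the carboxylic acid carbon. The reactant is drawn with no formal charge on any atom.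

Now the changes. The new bond N8-C7 joins the nitrogen to the ketone carbon. C7-C1 breaks and N8-C1 breaks, and C1 then has O2 as its one partner. C1-O2 rises to a triple bond. At the saddle point, N8, C1 and C7 form a ring of three atoms, and O2 lies outside it.

The step gives two molecules. One is carbon monoxide, drawn with a positive charge on O2 and a negative charge on C1. In the other, C7 is an amide carbon bearing N8, and it is joined directly to the acid group.

Measured from the minimum at the reactant end of the path, the two barriers share one level, B3LYP-D3(BJ)/def2-SVP, which also gave geometries and harmonic frequencies; the gas counts as ideal, 1 atm, 298.15 K; in this class one molecule passes through the saddle point. Three terms lead from the electronic barrier to the free energy of activation: zero-point energy, thermal enthalpy, and minus the temperature times the entropy, each as a change. This step has an electronic barrier of 57.8 kcal/mol; in free energy it stands at 56.3 kcal/mol: a correction of -1.5 kcal/mol. The class is counted over 61 steps: their median correction is -2.4 kcal/mol, and four in five of them fall between -3.4 kcal/mol and -1.4 kcal/mol; the step told here lies inside that range. An estimate for a further step of the class: its electronic barrier with 2.4 kcal/mol taken off, give or take 1.0 kcal/mol; at least four counted steps in five bear that out. For this step the median correction gives 55.4 kcal/mol, the computed barrier 56.3 kcal/mol: a gap of 0.9 kcal/mol, inside the margin.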